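The question: which bonds change in `C[c:5]1[c:1](O)[n:8][nH][c:6]1O>>C[C:5]1=[C:1](O)[N:8]2N[C:6]21O`, and what margin does the barrier of this step ask for on a further step of its class? The class of this step gathers steps that start from one molecule, drawn from two public data sets and recomputed at one level, in each of which, as here, a carbon-nitrogen bond forms, an aromatic carbon-carbon bond becomes a double bond, an aromatic carbon-carbon bond becomes a single bond, two aromatic carbon-nitrogen bonds become single bonds and an aromatic nitrogen-nitrogen bond becomes a single bond. Membership goes by the changing bonds and by which of them share an atom, not by what else the molecule bears; the largest member has 10 non-hydrogen atoms.

One bond has to be made, C6-N8; C6-C5 drops to a single bond, C1-N8 drops to a single bond, and C1-C5 rises to a double bond. The reactant is a neutral five-membered aromatic ring with two adjacent nitrogens; going round it, C5 is joined to C1, C1 to N8, N8 to a second nitrogen, that nitrogen to C6, and C6 back to C5. C5 carries a methyl group, C1 and C6 each carry a hydroxy group, and N8 carries no hydrogen, whereas the second nitrogen carries one. C6 and N8 are both bonded to the second nitrogen, so the new bond joins two atoms that stand one atom apart across the ring. The product is a neutral fused bicycle. The new C6-N8 bond is the edge shared by a three-membered ring, made of C6, N8 and the second nitrogen, and a four-membered ring, made of C6, N8, C1 and C5, and that four-membered ring holds the double bond C1-C5. C6 is now a saturated carbon bearing its hydroxy group and bonded to C5, N8 and the second nitrogen; N8 has three single bonds, to C1, C6 and the second nitrogen.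

The two barriers are taken from the minimum at the reactant end of the path; one level serves throughout, B3LYP-D3(BJ)/def2-SVP, for geometries and harmonic frequencies too; free energies are for an ideal gas at 1 atm, 298.15 K; in this class one molecule passes through the saddle point. To reach a free energy of activation the electronic barrier is corrected for zero-point energy, for thermal enthalpy and, through minus the temperature times its change, for entropy. -1.2 kcal/mol: that is the correction of this step, whose barrier is 87.8 kcal/mol in electronic energy and 86.6 kcal/mol in free energy. Among 54 steps of this class the correction runs from -3.5 kcal/mol to -1.8 kcal/mol in four cases of five, with -2.9 kcal/mol as its median; the step told here lies over that range. On a further step of the class take 2.9 kcal/mol off the electronic barrier and keep a margin of 1.1 kcal/mol: that held in at least four of five counted steps. Applied here the rule yields 84.9 kcal/mol, the calculation 86.6 kcal/mol; that leaves 1.7 kcal/mol, which is outside the margin.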